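Question: what does the step `[CH:6]#[N+:9][CH2-:7].COC(OC)[C:8]#[C:2]C>>COC(OC)[C:8]1=[C:2](C)[CH2:7][N:9]=[CH:6]1` do to its atoms, and what is its reaction energy?

At the reacting ends of `[CH:6]#[N+:9][CH2-:7]`, C6 carries one hydrogen and is joined by a triple bond to N9, which bears the formal positive charge, while C7 is a methylene end with the formal negative charge. In `C[C:2]#[C:8]C(OC)OC` the triple bond lies between C8 and C2: C8 carries the dimethoxymethyl group and C2 a methyl group.

The step drawn here, read from left to right, is a 1,3-dipolar cycloaddition of a nitrile ylide to an alkyne.

The product `COC(OC)[C:8]1=[C:2](C)[CH2:7][N:9]=[CH:6]1` is one neutral molecule, a five-membered ring with N9 as its one nitrogen. Two bonds form: C6-C8 joins the hydrogen-bearing end of the ylide to the carbon with the dimethoxymethyl group, and C7-C2 joins the methylene end to the carbon with the methyl group. No bond is drawn as breaking. The triple bond C8-C2 is a double bond in the product, and so is the triple bond from C6 to N9. The formal charges of N9 and C7 are gone on the product side, where N9 is a ring nitrogen and C7 a ring methylene.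

The two reaction energies told here are taken between the separate, relaxed molecules of the two sides, as the product side's energy less the reactant side's; a single level serves throughout, B3LYP-D3(BJ)/def2-SVP in the gas phase, for geometries and harmonic frequencies too; in this class two molecules become one; free energies are for ideal gases at 298.15 K, each species at 1 atm. This step has an electronic reaction energy of -93.6 kcal/mol; in free energy it stands at -73.8 kcal/mol: a correction of +19.8 kcal/mol. The entropy term alone comes to +15.4 kcal/mol: the product is one molecule where two moved and turned freely, and that motion is now vibration; zero-point energy and thermal enthalpy make up the other +4.4 kcal/mol of the correction. Leaving the class aside and counting all 22,021 computed steps in which two molecules become one, none larger than 28 non-hydrogen atoms, the corrections centre on a median of +18.1 kcal/mol, with four in five between +16.1 kcal/mol and +19.7 kcal/mol; without a class to go by, the estimate is the electronic reaction energy plus 18.1 kcal/mol, give or take 2.0 kcal/mol. That margin comes from the classes counted, most of them cycloadditions, and does not hold for every class: many steps that join two molecules add only about 15 kcal/mol. Set apart as this class, 296 counted steps show a median correction of +19.5 kcal/mol, with +18.7 kcal/mol to +20.5 kcal/mol for four in five; this step lies inside that range. Knowing the class sharpens the estimate: add 19.5 kcal/mol to the electronic reaction energy of a further step to reach the one in free energy, margin 1.0 kcal/mol, that range's farthest reach from its median; a margin here is on the correction alone, not on the reaction energy's own accuracy. On this step, by the count of molecules alone, -93.6 kcal/mol plus 18.1 kcal/mol gives -75.5 kcal/mol, 1.7 kcal/mol from the computed -73.8 kcal/mol: inside the count's margin of 2.0 kcal/mol. With the class known, -93.6 kcal/mol plus 19.5 kcal/mol comes to -74.1 kcal/mol, which leaves 0.3 kcal/mol to the computed -73.8 kcal/mol, inside the class's margin of 1.0 kcal/mol; here the class's rule comes nearer.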